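Look at the reactant `C/[C:3](N)=[N:7]/[C:6](=O)[C:8](N)=O` and ask what sits on the reacting atoms. C3 carries a methyl group and an amino group and is drawn with a double bond to N7. N7 is bonded to C6, a carbonyl carbon, and C6 is bonded to C8, the carbon of a primary amide group. Now set the product `C[C:3](N)([N:7]=[C:6]=O)[C:8](N)=O` beside it. What has to change? C8-C3 forms and C6-C8 breaks. C3-N7 drops to a single bond and C6-N7 rises to a double bond. The amide group has changed its place from C6 to C3, and the four atoms C3, N7, C6 and C8 make up the ring of the transition state.

What would you expect from the drawings alone? A forecaster who saw only the structures reasoned that a four-membered arrangement should give poor overlap. It reasoned that the amino group on C3 should damp the readiness of that carbon to accept the incoming group, so the barrier was expected to be high. The forecaster pictured the migrating carbon as carbanion-like, and it reasoned that such a group should depart from C6 more readily than it adds to C3. The breaking bond was therefore expected to be stretched, while the forming bond should still be long.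

Bond orders (Wiberg, IAO basis) and IAO charges are ours, at B3LYP-D3(BJ)/def2-SVP on the geometries of the RGD1 data set. The saddle point and the energies are that set's own: electronic energies at B3LYP-D3/TZVP in the gas phase, each side as the set optimised it. The set assigned the saddle point to this reaction with a trained classifier, and it reports no path followed from it at a DFT level.

How long are the two bonds in the ring? The calculation gives 2.32 Å for C8-C3 and 2.23 Å for C6-C8 at the transition state. On the forming bond: the forecast of 2.15 Å for C8-C3 was 0.17 Å too short. On the breaking bond: the forecast of 1.95 Å for C6-C8 was 0.28 Å too short.

How far has each come? In bond order, C8-C3 has made 23% of its change in bond order, and C6-C8 has made 68% of its change in bond order. On the two bonds side by side: the blind forecast that C6-C8 would be further along than C8-C3 at the transition state holds: at the transition state, C8-C3 is less advanced than C6-C8. And where does the saddle point stand between the two sides? By the calculation, the saddle point is central.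

Now you can ask how high the climb is. The calculation gives a barrier above the reactant that comes to 59.5 kcal/mol. On that height: the blind forecast of 40.0 kcal/mol for the barrier was 19.5 kcal/mol too low. How do the two sides compare? The calculation gives a reaction energy of 1.2 kcal/mol. For the way back it gives a reverse barrier of 58.4 kcal/mol above the product.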